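Question: for the addition `C=C[C:3]#[N+:7][O-:4].COC(=O)[C:8](Cl)=[CH2:6]>>C=C[C:3]1=[N:7][O:4][C@@:8](Cl)(C(=O)OC)[CH2:6]1`, how high is the barrier, how long are the two forming bonds at the saddle point, and where on the path does the saddle point lie?

The forecaster could see the drawn structures, the bonds that change, the method and the medium. It could see no energy, no optimised geometry and no bond order. The drawn structures give the following. Partner A is `C=C[C:3]#[N+:7][O-:4]`, which bears C3, O4 and N7, and partner B is `[CH2:6]=[C:8](Cl)C(=O)OC`, which bears C6 and C8. Partner A is a linear chain in which C3 carries a vinyl group and is triply bonded to N7, which bears the formal positive charge, while O4 bears the formal negative charge. In partner B, C6 is a methylene end, and C8 carries the chlorine and the ester group. The new bonds are C3-C6 and O4-C8, and with them a ring closes. The product is a ring of five atoms, with the vinyl group still on C3.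

From this the forecaster reasoned toward its guesses. It expected both new bonds to form in a single step, though unevenly. The forecaster argued that the carbon end of partner A is its softer terminus with the larger orbital coefficient. It reasoned that the methylene end of partner B is the open, accessible carbon, so that the carbon-carbon contact should be the shorter of the two. The forecaster thought that oxygen would be slow to bond to a carbon that becomes quaternary, so that this distance should stay long. On the energy, the forecaster judged both partners to be activated, so the electronic part of the barrier should be small. It expected the loss of translational and rotational freedom on going from the complex to the cyclic saddle point to add an entropic cost. The forecaster pictured a geometry that would look like the two partners rather than like the ring, so it guessed an early transition state.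

Now the calculation, beginning with the geometry. The reacting atoms form a ring of five atoms at the saddle point, with the ester carbonyl group s-cis to the reacting double bond beside it, and the vibrational analysis there shows a single imaginary frequency of 402i cm-1. The optimised structure has C3-C6 measuring 2.14 Å at the transition state. For this carbon-carbon contact, the forecast of 2.15 Å for C3-C6 came out 0.01 Å too long, which counts as a hit. The other contact is found with O4-C8 measuring 2.47 Å. The forecast of 2.45 Å for O4-C8 came out 0.02 Å too short, which counts as a hit. For reference, the finished ring has C3-C6 measuring 1.50 Å at the product end of the path and O4-C8 measuring 1.41 Å.

The energy comes next, and its convention has to be fixed: energies are given in free energy (harmonic, 1 atm) at PBE0-D3(BJ)/def2-TZVP//B3LYP-D3(BJ)/def2-SVP in the gas phase, unless something else is named, and a barrier is counted from the complex of the two partners. The climb comes out as a barrier of 14.9 kcal/mol in free energy (harmonic, 1 atm) above the complex of the two partners at PBE0-D3(BJ)/def2-TZVP//B3LYP-D3(BJ)/def2-SVP in the gas phase. On that quantity, the blind forecast of 15.0 kcal/mol for the barrier in free energy (harmonic, 1 atm) above the complex of the two partners at PBE0-D3(BJ)/def2-TZVP//B3LYP-D3(BJ)/def2-SVP in the gas phase came out 0.1 kcal/mol too high, which counts as a hit. The ring closure ends with a reaction energy of -36.9 kcal/mol in free energy (harmonic, 1 atm) between the minima at the two ends of the path at PBE0-D3(BJ)/def2-TZVP//B3LYP-D3(BJ)/def2-SVP in the gas phase.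

What remains is how far the bonding has come at the saddle point. As a convention, bond orders are Wiberg bond orders in the IAO basis and charges are IAO charges, at B3LYP-D3(BJ)/def2-SVP. In these terms C3-C6 stands at 33% of its change in bond order at the transition state, and O4-C8 stands at 16% of its change in bond order. On average the two forming bonds stand at 24% of their change in bond order. Regarding the place of the saddle point on the path, the blind forecast that the transition state would be early holds: this is an early transition state.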